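`N#CC[N:9]=[N+:1]=[N-:3].CCC[C:4]1=[CH:2]CCC1`

Start with the bonds to be made, N9-C4 and N3-C2, and check them against the drawing: `N#CC[N:9]=[N+:1]=[N-:3].CCC[C:4]1=[CH:2]CCC1>>CCC[C@@:4]12CCC[C@@H:2]1[N:3]=[N:1][N:9]2CC#N`. Take nothing on trust and go through the atoms. N9 is the azide nitrogen that carries the methylene with the cyano group on it, N1 is the central nitrogen with the formal positive charge, and N3 is the terminal nitrogen with the formal negative charge. In the alkene, C4 and C2 are the two ends of the ring double bond: C4 carries the propyl chain, C2 carries one hydrogen, and both belong to a five-membered carbon ring.

Two bonds form, and each joins one end of the azide to one end of the alkene. C4-C2 drops to a single bond. N9-N1 drops to a single bond as well. In the drawn product N3 is double-bonded to N1, and N9 still carries the methylene with the cyano group. The new ring runs through C4, C2, N3, N1 and N9, five atoms, and it shares C4 and C2 with the carbon ring. C4 is now bonded to the propyl chain, a ring methylene, C2 and N9, while C2 is bonded to its hydrogen, a ring methylene, C4 and N3.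

The step drawn here, read from left to right, is a 1,3-dipolar cycloaddition of an azide to an alkene.

A drawing fixes which atoms join. Distances and energies have to come from the calculation, and each number needs its terms. The setting, unless another is named: electronic energy, B3LYP-D3(BJ)/def2-SVP, the gas phase, with a barrier measured from the complex of the two partners. Bond orders are Wiberg bond orders in the IAO basis and charges are IAO charges.

How far apart are N9 and C4, and N3 and C2, near the start of the changes? The point at 4% of the stretch of the path in which the bonds change has an electronic energy at B3LYP-D3(BJ)/def2-SVP in the gas phase of 10.1 kcal/mol above the complex of the two partners, with 2.57 Å for N9-C4 (bond order 0.05), 2.55 Å for N3-C2 (0.06).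

Where does the transition state lie? The transition state lies at 38% of the stretch of the path in which the bonds change.

How high is that saddle point? The calculation gives a 16.2 kcal/mol barrier at B3LYP-D3(BJ)/def2-SVP in the gas phase, in electronic energy, above the complex of the two partners. Beside it stands a 21.3 kcal/mol barrier at ωB97M-V/def2-TZVP//B3LYP-D3(BJ)/def2-SVP in the gas phase, in electronic energy, above the complex of the two partners.

How far have the bond changes come at that saddle point? Judged by how far the bond changes have come at the transition state, 31% on average (under 40% early, over 60% late), the transition state is early; the per cent of the stretch says where it lies on the way, which is another measure. The path has a single stage.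

What lengths and bond orders do N9-C4 and N3-C2 reach where the stretch closes? The point at 100% of the stretch of the path in which the bonds change has an electronic energy at B3LYP-D3(BJ)/def2-SVP in the gas phase of 16.9 kcal/mol below the complex of the two partners, with 1.63 Å for N9-C4 (bond order 0.86), 1.50 Å for N3-C2 (0.97).

At 100% of that stretch the path is not yet at its end: the energy there lies 9.5 kcal/mol above the minimum at the product end of the path. The step comes out with a -26.4 kcal/mol reaction energy at B3LYP-D3(BJ)/def2-SVP in the gas phase, in electronic energy, between the minima at the two ends of the path.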